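Which bonds have to be made and broken in `c1cc([S@@:2]([S:3][CH3:7])=[O:1])ccn1>>[CH2:7]=[S:3].c1cc([S:2][OH:1])ccn1`, and what does each molecule become?

As drawn, from left to right, this step is a syn elimination of a thiosulfinate over five centres, giving a thiocarbonyl compound and a sulfenic acid.

H7-O1 forms, H7-C7 breaks and S3-S2 breaks. H7 passes from C7 to O1, and C7-S3 rises to a double bond. The five centres here are O1, S2, S3, C7 and H7.

The reactant `[CH3:7][S:3][S@@:2](=[O:1])c1ccncc1` is a thiosulfinate built on a pyridine ring. S2 is a stereocentre as drawn: it stands on the ring carbon para to the ring nitrogen, carries O1 by a double bond and is joined to S3. S3 bears the methyl carbon C7, and H7 is one of the three hydrogens on C7.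

The product `[CH2:7]=[S:3]` is thioformaldehyde, made up of S3, C7 and the two remaining hydrogens. The product `[OH:1][S:2]c1ccncc1` is the sulfenic acid of the same pyridine ring, with S2 on the ring carbon para to the nitrogen. Its sulfur-oxygen bond is drawn single, where the reactant has it drawn double.

Every barrier is taken from the reactant at its lowest located minimum; the barriers told here are electronic energies, all at B3LYP-D3(BJ)/def2-SVP; the geometries are those optimised in the gas phase, and a solvent model enters by single-point energies on them.

The barrier of this step is 18.6 kcal/mol in a conductor-like polarizable continuum model of acetonitrile, 18.1 kcal/mol in the SMD (solvation model based on density) continuum model of acetonitrile, a shift of -0.5 kcal/mol with the change of model.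

Taking the 89 counted steps of the class together, the shift of the barrier has -0.5 kcal/mol as its median and -0.7 kcal/mol to -0.3 kcal/mol as the span of eight in ten; this step belongs to those counted and lies within that span.

With a further step of the class in view, the class's rule gives that step's barrier in the SMD model of acetonitrile as the one in the conductor-like model of acetonitrile less 0.5 kcal/mol, the margin being 0.2 kcal/mol, the farthest that the span runs from its median; the margin takes up the spread of the shift: how near a continuum model comes to a real solvent is another matter.

Put to this step, the rule gives 18.6 kcal/mol less 0.5 kcal/mol, or 18.1 kcal/mol: to the tenth the barrier computed in the SMD model of acetonitrile; without the 0.5 kcal/mol of the rule the gap is 0.5 kcal/mol. A basis as small as def2-SVP describes oxidised sulfur poorly. On the same geometries the more reliable ωB97M-V/def2-TZVP puts this step's gas-phase barrier 11.7 kcal/mol higher than B3LYP-D3(BJ)/def2-SVP does.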